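How high is the barrier for this step, and how can one saddle point carry several different numbers?

Let us begin with the reactant, `CS[C:1]1=[CH:3][C@:11]2(c3ccccc3)[CH:10]=[CH:2][C@H:8]1[C:6](=O)[O:7]2`, and read what sits around the reacting atoms. C1 carries the methylthio group and is double-bonded to C3. C11 carries the phenyl group and the ring oxygen O7. C8 carries one hydrogen and the carbonyl carbon C6. C6 and O7 are bonded to each other and form the bridge. Two bonds break: C8-C6 and C11-O7. The bridge leaves as carbon dioxide, and the remaining carbon ring becomes a benzene ring bearing the methylthio and phenyl groups.

The step drawn here, read from left to right, is a retro-Diels-Alder loss of carbon dioxide from the bicyclic adduct of a 2-pyrone and an alkyne.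

From these structures one would expect the substituents to ease the step. The forecaster reasoned that the phenyl group would delocalize the positive or radical character developing at C11. It reasoned that the methylthio group on C1 would support the same electron deficiency. The forecaster argued that the carboxylate group containing C6 would easily take on negative character on its way to carbon dioxide. The forecaster expected a barrier below that of the same step with no substituents. The forecaster expected a strongly downhill reaction from the new benzene ring and the release of carbon dioxide.

Now we need a convention for the energies. The level is ωB97M-V/def2-TZVP//B3LYP-D3(BJ)/def2-SVP in the gas phase and the energies are given in electronic energy, unless something else is named; a barrier is counted from the reactant at its lowest located minimum.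

For this step the calculation arrives at a barrier of 14.1 kcal/mol in electronic energy above the reactant at its lowest located minimum at ωB97M-V/def2-TZVP//B3LYP-D3(BJ)/def2-SVP in the gas phase. The blind forecast of 26.0 kcal/mol for the barrier in electronic energy above the reactant at its lowest located minimum at ωB97M-V/def2-TZVP//B3LYP-D3(BJ)/def2-SVP in the gas phase came out 11.9 kcal/mol too high. For the two sides as a whole, the computed value is a -44.0 kcal/mol reaction energy in electronic energy between the separate, relaxed molecules of the two sides at ωB97M-V/def2-TZVP//B3LYP-D3(BJ)/def2-SVP in the gas phase. The blind forecast of -46.0 kcal/mol for the reaction energy in electronic energy between the separate, relaxed molecules of the two sides at ωB97M-V/def2-TZVP//B3LYP-D3(BJ)/def2-SVP in the gas phase came out 2.0 kcal/mol too low, which counts as a hit.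

Next, ask where the count starts. The minimum at the reactant end of the path is a starting point of its own. Counting from there, we get a barrier of 13.7 kcal/mol in electronic energy above the minimum at the reactant end of the path at ωB97M-V/def2-TZVP//B3LYP-D3(BJ)/def2-SVP in the gas phase.

Now keep the geometries and vary the method. The barrier in electronic energy above the reactant at its lowest located minimum in the gas phase, always with the saddle point and the minima on both sides as optimised at B3LYP-D3(BJ)/def2-SVP, comes to 9.4 kcal/mol at B3LYP-D3(BJ)/def2-SVP, 9.5 kcal/mol at B3LYP/6-31G(d), 8.7 kcal/mol at B3LYP-D3(BJ)/6-31G(d), 12.7 kcal/mol at ωB97X-D/6-311+G(d,p) and 14.1 kcal/mol at ωB97M-V/def2-TZVP. Each of these can also be set against the geometry's own level. Taking one comparison, in electronic energy in the gas phase, the change from B3LYP-D3(BJ)/def2-SVP to B3LYP/6-31G(d)//B3LYP-D3(BJ)/def2-SVP moves the barrier, counted from the reactant at its lowest located minimum, by 0.1 kcal/mol, which counts as about the same. For a second comparison, in electronic energy in the gas phase, the change from B3LYP-D3(BJ)/def2-SVP to B3LYP-D3(BJ)/6-31G(d)//B3LYP-D3(BJ)/def2-SVP moves the barrier, counted from the reactant at its lowest located minimum, by 0.7 kcal/mol, which counts as about the same. For a third, in electronic energy in the gas phase, the change from B3LYP-D3(BJ)/def2-SVP to ωB97X-D/6-311+G(d,p)//B3LYP-D3(BJ)/def2-SVP raises the barrier, counted from the reactant at its lowest located minimum, by 3.4 kcal/mol.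

The surrounding medium comes last, with two continuum models for each of two solvents. Going from the gas phase to a conductor-like polarizable continuum model of acetonitrile at B3LYP-D3(BJ)/def2-SVP, in electronic energy, lowers the barrier, counted from the reactant at its lowest located minimum, by 1.8 kcal/mol. With the second model, going from the gas phase to the SMD (solvation model based on density) continuum model of acetonitrile at B3LYP-D3(BJ)/def2-SVP, in electronic energy, lowers the barrier, counted from the reactant at its lowest located minimum, by 1.2 kcal/mol. For the other solvent, going from the gas phase to a conductor-like polarizable continuum model of toluene at B3LYP-D3(BJ)/def2-SVP, in electronic energy, moves the barrier, counted from the reactant at its lowest located minimum, by 1.0 kcal/mol, which counts as about the same. Going from the gas phase to the SMD (solvation model based on density) continuum model of toluene at B3LYP-D3(BJ)/def2-SVP, in electronic energy, moves the barrier, counted from the reactant at its lowest located minimum, by 0.5 kcal/mol, which counts as about the same.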